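Start with the drawing, where an ethyl group sits on the nitrogen of a three-membered ring: `C[CH2:8][N:1]1[CH2:5][CH2:3]1>>C[CH2:8][CH2:5][N:1]=[CH2:3]`. A class here gathers steps in which the same bonds change; in this step a carbon-carbon bond forms, a carbon-carbon bond breaks, a carbon-nitrogen bond breaks and a carbon-nitrogen single bond becomes a double bond; its fellow members are steps that start from one molecule, from two public data sets, recomputed here. For the class it counts which bonds change and which of them share an atom, nothing else in the molecule; no member has more than 10 non-hydrogen atoms. The reactant is an aziridine, a saturated ring of two carbons and one nitrogen. N1 has three single bonds and no hydrogen: one each to the ring methylene carbons C3 and C5, and one to C8, the methylene carbon of the ethyl group. C8 bears two hydrogens and a methyl group, while C3 and C5 each bear two hydrogens. No atom carries a formal charge in the drawing. C8-N1 breaks, which takes the ethyl group off the nitrogen. C5-C3 breaks, which opens the ring. These two broken bonds share no atom, and the new bond C8-C5 joins one carbon from each of them. N1-C3 rises to a double bond. The product is an open-chain imine: N1 now bears a propyl group through C5, and C3 is a terminal methylene carbon double-bonded to N1. Electronic energies in the gas phase, barriers from the minimum at the reactant end of the path; both levels on geometries from B3LYP-D3(BJ)/def2-SVP. This step's barrier is 92.7 kcal/mol at M06-2X/def2-TZVP and 91.6 kcal/mol at ωB97M-V/def2-TZVP: it moves by -1.1 kcal/mol. The class's own record, 162 steps computed alike: a median move of -0.3 kcal/mol, eight of ten from -1.4 kcal/mol to +1.0 kcal/mol: this step lies inside that span. A small median move, -0.3 kcal/mol: what counts on a next step of this class computed alike is the allowance, 1.3 kcal/mol around the barrier at M06-2X/def2-TZVP with the median added: it held in eight of ten or more of these steps. This step's own barriers, 92.7 kcal/mol at M06-2X/def2-TZVP and 91.6 kcal/mol at ωB97M-V/def2-TZVP, differ by 1.1 kcal/mol; adding the median gives 92.4 kcal/mol and leaves 0.8 kcal/mol: within the allowance. This step belongs to the 162 steps counted.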